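`N[CH:1]=[CH2:9].O=[CH:6][CH2:3]O`

Student: How much does the barrier of this step move when I change the level of theory?

Tutor: Look at the ring of four atoms in which the bonds change at the saddle point: C1, C9, C6 and C3. The step is `N[CH:1]=[CH2:9].O=[CH:6][CH2:3]O>>N[CH:1]([CH2:9][CH:6]=O)[CH2:3]O`. In `N[CH:1]=[CH2:9]` the amino group stands on C1, and C1 is joined to the methylene end C9 by a double bond. In `O=[CH:6][CH2:3]O` the aldehyde carbon C6 is bonded to C3, the carbon that carries the hydroxyl group. In the product `N[CH:1]([CH2:9][CH:6]=O)[CH2:3]O` the two carbons of the second molecule have been parted, and the two carbons of the first molecule now lie between them. So C3-C6 breaks, C1-C3 forms, C9-C6 forms, and C1-C9 drops to a single bond. All four atoms of the ring take part, each in two of the changing bonds.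

The saddle point and the minima on both sides of it were optimised at B3LYP-D3(BJ)/def2-SVP in the gas phase. The other levels are single points on those structures. Two things are open. How high is the climb at each level? And which way, and by how much, does each of the other levels move it against the geometry's own?

A word on conventions comes before any number: energies are given in electronic energy at B3LYP-D3(BJ)/def2-SVP in the gas phase, unless something else is named, and a barrier is counted from the separated molecules.

Now the barriers, one level beside the next. According to the calculation, keeping the structures of the saddle point and of the minima on both sides as B3LYP-D3(BJ)/def2-SVP gave them, the barrier in electronic energy above the separated molecules in the gas phase is 40.8 kcal/mol at B3LYP-D3(BJ)/def2-SVP, 46.4 kcal/mol at B3LYP/def2-SVP and 47.7 kcal/mol at ωB97M-V/def2-TZVP.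

Then the shifts, in the same order of levels. With the same basis set kept, in electronic energy in the gas phase, the change from B3LYP-D3(BJ)/def2-SVP to B3LYP/def2-SVP//B3LYP-D3(BJ)/def2-SVP raises the barrier, counted from the separated molecules, by 5.5 kcal/mol. For the third level, in electronic energy in the gas phase, the change from B3LYP-D3(BJ)/def2-SVP to ωB97M-V/def2-TZVP//B3LYP-D3(BJ)/def2-SVP raises the barrier, counted from the separated molecules, by 6.9 kcal/mol.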